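`C/[N:2]=[CH:8]/[CH:4]=[C:1](/c1cccc([N+](=O)[O-])c1)[CH3:6]>>C[NH:2]/[CH:8]=[CH:4]\[C:1](c1cccc([N+](=O)[O-])c1)=[CH2:6]`

`CC(C)(C)O/[C:1](=[CH:4]/[CH:8]=[N:2]/C)[CH3:6]>>CC(C)(C)O[C:1](/[CH:4]=[CH:8]\[NH:2]C)=[CH2:6]`

One class holds both reactions shown: taken from left to right as drawn, either one is a [1,5] sigmatropic shift of hydrogen from a methyl group, cis to the imine carbon and facing the lone pair of nitrogen, to the nitrogen of a 1-azadiene, giving a dienamine.

The single change between the two reactions is the group on C1: a 3-nitrophenyl ring in the 3-nitrophenyl member, and a tert-butoxy group, joined through its oxygen, in the tert-butoxy member. On the left-hand side of each reaction stands the azadiene: N2 carries its methyl group and a double bond to C8, C8 is joined to C4, C4 has a double bond to C1, and C1 holds the varied group and the methyl carbon C6, which bears H6. On the right-hand side stands the dienamine: the former H6 is on N2, and C6 is a methylene end on C1. In both members the bond H6-N2 forms and H6-C6 breaks. C6-C1 rises to a double bond, and C4-C8 rises to a double bond. C1-C4 drops to a single bond, and C8-N2 drops to a single bond. The varied group stands on C1 on both sides, and C1 is itself an atom whose bonds change. C1 is next to C6, the carbon of the broken H6-C6 bond, and C4 and C8 lie between C1 and N2.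

Only the level changes; the reaction energies stay electronic and in the gas phase; one definition serves both members: right-hand side less left-hand side, taken between the reactant and the product, each at its lowest located minimum; reactants and products keep the structures optimised at B3LYP-D3(BJ)/def2-SVP, at whichever level their energy is computed; lower means further towards the negative; at 1.0 kcal/mol or less apart, two reaction energies are too close to call. The 3-nitrophenyl member's reaction energy at B3LYP/def2-SVP amounts to 2.5 kcal/mol, the tert-butoxy member's to 4.1 kcal/mol: a difference of 1.6 kcal/mol, and the 3-nitrophenyl member lies lower. The reaction energies at B3LYP-D3(BJ)/def2-SVP are 2.0 kcal/mol (the 3-nitrophenyl member) and 1.5 kcal/mol (the tert-butoxy member): too close to call, the difference being 0.5 kcal/mol. The tert-butoxy member's reaction energy less the 3-nitrophenyl member's equals the energy of an exchange on paper, in which the tert-butoxy member's reaction runs forwards and the 3-nitrophenyl member's backwards. Putting B3LYP-D3(BJ)/def2-SVP in place of B3LYP/def2-SVP shifts the 3-nitrophenyl member's reaction energy by -0.5 kcal/mol and the tert-butoxy member's by -2.6 kcal/mol; the difference was +1.6 kcal/mol and becomes -0.5 kcal/mol: a change of 2.1 kcal/mol. For 163 counted pairs from 135 reactions of the class, this change of level shifts a reaction energy by 0.5 kcal/mol and the difference within a pair by 0.3 kcal/mol, median sizes; in eight pairs out of ten the difference changes by at most 1.1 kcal/mol; 123 pairs can be ranked at B3LYP/def2-SVP, and at B3LYP-D3(BJ)/def2-SVP the ranking is unchanged in 104, reversed in none and lost, as too close, in 19; this pair is one of the pairs counted for the class. On a further pair from this class, take the difference as it stands at B3LYP/def2-SVP and use that value at B3LYP-D3(BJ)/def2-SVP: eight pairs out of ten stay within 1.1 kcal/mol; the ranking is kept in 104 of 123 ranked pairs; one reaction energy alone shifts by 0.5 kcal/mol in the median, more than the 0.3 kcal/mol of a difference but short of double; the accuracy of either level is not what these counts test. This pair's own difference changes by 2.1 kcal/mol between the two settings, outside the rule's 1.1 kcal/mol; the ranking that can be given at B3LYP/def2-SVP, with the 3-nitrophenyl member lower, is too close to call at B3LYP-D3(BJ)/def2-SVP.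

How often such an estimate holds was counted on some computed cases of the class; for further cases it may hold less often.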